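`CC(=O)OCc1ccccc1-[c:6]1[n:5][n:2][n:7](C)[n:1]1`

A methyl group sits on N7 and a benzene ring sits on C6 in `CC(=O)OCc1ccccc1-[c:6]1[n:5][n:2][n:7](C)[n:1]1>>CC(=O)OCc1ccccc1[C:6]#[N+:1][N-:7]C.[N:5]#[N:2]`. The step drawn here, read from left to right, is a loss of dinitrogen from a 2,5-disubstituted tetrazole to a nitrile imine.

The reactant holds two rings, joined by a single bond from C6 to a carbon of the benzene ring. The tetrazole is a five-membered ring of one carbon and four nitrogens. Walking round it from C6, the atoms run N5, N2, N7, N1 and back to C6. C6 carries the benzene ring, and N7 carries the methyl group. N1, N2 and N5 carry no substituent and are bonded to their ring neighbours alone. The reactant as drawn has no formal charges. On the benzene ring, the carbon next to the one bonded to C6 bears a methylene group. That methylene is tied through an oxygen to an acetyl group, which makes the side arm an acetate ester. None of the ester atoms carries a label, and none of the bonds in that arm changes as drawn. The bond from N7 to its methyl group and the bond from C6 to the benzene ring also stay as drawn.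

Two ring bonds break: C6-N5 and N7-N2. The atoms N5 and N2 are bonded to each other in the ring, so breaking those two bonds cuts them out as one unit, the dinitrogen molecule, with N2-N5 drawn as a triple bond. The tetrazole ring is gone. In the open chain that remains, C6 bears the benzene ring and a triple bond to N1, N1 carries a formal positive charge and is bonded to N7, and N7 carries a formal negative charge and keeps its methyl group.

Geometries from B3LYP-D3(BJ)/def2-SVP; on them electronic energies in the gas phase, barriers from the reactant at its lowest located minimum. This step's barrier is 40.8 kcal/mol at B3LYP-D3(BJ)/def2-SVP and 37.6 kcal/mol at B3LYP-D3(BJ)/def2-TZVP: it moves by -3.2 kcal/mol. That move has a median of -3.5 kcal/mol in its class (171 steps computed alike) and runs from -3.8 kcal/mol to -3.1 kcal/mol in eight of ten: this step lies inside that span. Add the class's median to a barrier at B3LYP-D3(BJ)/def2-SVP: in eight of ten or more of these steps the sum lay within 0.4 kcal/mol of the barrier at B3LYP-D3(BJ)/def2-TZVP; on a next step of the class allow for as much. This step's own sum, 37.3 kcal/mol, misses its barrier at B3LYP-D3(BJ)/def2-TZVP by 0.3 kcal/mol: within the allowance; with nothing added the two barriers lie 3.2 kcal/mol apart; this step is one of the 171 steps counted.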